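`O=[C:9]1[CH:3]=[C:4](c2ccncc2)[C@@H:8]1F>>O=[C:9]=[CH:3]/[C:4](c1ccncc1)=[CH:8]\F`

`O=[C:9]1[CH:3]=[C:4](c2ncco2)[C@@H:8]1F>>O=[C:9]=[CH:3]/[C:4](c1ncco1)=[CH:8]\F`

The pair shown is made of two reactions of a single class: from left to right as drawn, an electrocyclic ring opening of a cyclobutenone to a vinylketene each time.

The single change between the two structures is the group on C4: a 4-pyridyl group in the 4-pyridyl member, an oxazol-2-yl group in the oxazol-2-yl member. Each of these rings is attached through one of its carbons. On the left-hand side of both members I read a four-membered ring with a ketone in it and a fluorine on one ring carbon. On the right-hand side that ring is gone, and an open chain stands in its place, with a ketene at one end and an alkene carbon bearing the fluorine at the other. Now the atoms: C9 is the carbonyl carbon and C8 is the carbon with the fluorine. The one bond that goes is the ring bond between them: C9-C8 breaks. No new connection between atoms appears. C9-C3 rises to a double bond, and this gives the ketene. C4-C8 rises to a double bond. C3-C4 drops to a single bond. On both sides the changed group sits directly on C4, an atom whose bonds change, and it stands next to C3 and C8.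

A difference of 1.0 kcal/mol or less is too close to call; above that, the lower reaction energy is the more negative or less positive one; the structures of reactants and products were optimised once, at B3LYP-D3(BJ)/def2-SVP, and their harmonic frequencies come from that level too; both reaction energies are defined alike: the difference between the reactant and the product, each at its lowest located minimum, with the left-hand side subtracted; the level B3LYP-D3(BJ)/def2-SVP and the gas phase are common to the four reaction energies; the conditions behind a free energy are an ideal gas at 1 atm for each molecule, and 298.15 K.

In electronic energy, -3.7 kcal/mol is computed as the reaction energy of the 4-pyridyl member, -7.4 kcal/mol as that of the oxazol-2-yl member, so that the oxazol-2-yl member lies 3.7 kcal/mol lower.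

Taken in free energy, the reaction energy is -5.2 kcal/mol in the 4-pyridyl member's case and -8.8 kcal/mol in the oxazol-2-yl member's, so that the oxazol-2-yl member lies 3.6 kcal/mol lower.

Run the oxazol-2-yl member's reaction forwards and the 4-pyridyl member's backwards, on paper: the energy of that exchange is the oxazol-2-yl member's reaction energy less the 4-pyridyl member's.

The step from electronic energy to free energy changes the reaction energy of the 4-pyridyl member by -1.5 kcal/mol and that of the oxazol-2-yl member by -1.4 kcal/mol: the difference goes from -3.7 kcal/mol to -3.6 kcal/mol, a change of 0.1 kcal/mol.

Within the class (275 counted pairs from 256 reactions), the median sizes are 2.0 kcal/mol for the shift of a reaction energy and 0.5 kcal/mol for the change of a difference; in eight pairs out of ten the change stays at 1.0 kcal/mol or less; a lower member can be named in electronic energy in 198 pairs: in free energy the same member is lower in 188, the other in none, and the call is too close in 10; this pair was itself counted.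

If a further pair from the class is to be judged, take the difference as it stands in electronic energy and use that value in free energy: eight pairs out of ten stay within 1.0 kcal/mol; in 188 of the 198 ranked pairs the lower member stays the same; single reaction energies are shifted at least twice as much, 2.0 kcal/mol against 0.5 kcal/mol in the median; what is measured is the change of the kind of energy, not the error of the harmonic treatment.

Held against that rule, this pair's difference changes by 0.1 kcal/mol, within the rule's 1.0 kcal/mol; the oxazol-2-yl member stays the lower member, in electronic energy and in free energy.

How often such an estimate holds was counted on some computed cases of the class; for further cases it may hold less often.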